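Two bonds have to be made in `COC(=O)C[N-:8]/[N+:3](C)=[N:5]/C.C[CH:9]=[CH2:7]>>COC(=O)C[N:8]1[N:3](C)[N:5](C)[CH2:7][C@@H:9]1C`: N5-C7 and N8-C9. No bond has to be broken outright: the step is an addition, and every atom of the two partners ends up in the product. As drawn, N5-N3 drops to a single bond, and C7-C9 drops to a single bond.

One partner is a chain of three nitrogens. N8 stands at one end, with the formal negative charge and a methylene group that carries the methyl ester. N3 stands in the middle, with the formal positive charge and a methyl group. N5 stands at the other end and has a methyl group of its own. The ends of the chain, N8 and N5, are the atoms that take up the new bonds. N3 gets no new partner: it stands between N8 and N5 on both sides of the arrow and keeps its methyl group.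

The other partner is a three-carbon alkene. C7 is its methylene end, and C9 is the carbon that carries the methyl group. The drawn product settles which end goes where: N5 is bonded to the methylene carbon C7, and N8 to the methyl-bearing carbon C9.

That product has a ring of five atoms, three nitrogens in a row and two carbons. The formal charges of N8 and N3 are gone, and each of the three nitrogens has three single bonds. C9 is a stereocentre as drawn, with a hydrogen, the methyl group, N8 and C7 on it. The ester group stays outside the ring, on its methylene link to N8, and none of its bonds changes.

At the transition state, the reacting atoms N8, N3, N5, C7 and C9 form a ring of five atoms, and the shape is endo.

No structure was relaxed in a solvent: each number there rests on single points at the gas-phase geometries and is set against the gas phase; energies are electronic, at B3LYP-D3(BJ)/def2-SVP, the barrier counted from the complex of the two partners; 0.5 kcal/mol or less counts as about the same. The calculation gives a barrier of 14.6 kcal/mol in the gas phase. The conductor-like model raises the barrier by 2.3 kcal/mol in acetonitrile and raises it by 1.2 kcal/mol in toluene. SMD raises the barrier by 1.7 kcal/mol in acetonitrile and raises it by 0.4 kcal/mol in toluene: the second counts as about the same as in the gas phase. Between the conductor-like model and SMD the barrier differs most for toluene: by 0.8 kcal/mol, SMD's being the lower. Charges are IAO charges. The labelled atoms are the three nitrogens N8, N3 and N5 of the chain and the two alkene carbons C7 and C9: at them N5-C7 and N8-C9 form, and N5-N3 and C7-C9 each drop to a single bond. At the transition state the labelled atoms bear 0.32 e less charge, signs aside, than at the reactant end of the path. Of every 100 steps computed alike whose labelled atoms bear over 0.10 e less charge, signs aside, at the transition state, acetonitrile in the conductor-like model lowers the barrier in 31, leaves it about the same in 35 and raises it in 34: this step is one of the 34 with the higher barrier; in SMD acetonitrile raises this step's barrier.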